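`C[N:5]=[N+:4]=[N-:8].C[C:7]([N+](=O)[O-])=[CH2:3]>>C[N:5]1[N:4]=[N:8][CH2:3][C@:7]1(C)[N+](=O)[O-]`

`CC[N:5]=[N+:4]=[N-:8].C[C:7]([N+](=O)[O-])=[CH2:3]>>CC[N:5]1[N:4]=[N:8][CH2:3][C@@:7]1(C)[N+](=O)[O-]`

The pair shown is made of two reactions of a single class: each time, from left to right as drawn, a 1,3-dipolar cycloaddition of an azide to an alkene.

The same alkene stands on the left-hand side of the methyl member and of the ethyl member: C7 carries a methyl group and a nitro group, and a double bond joins it to the methylene carbon C3. With it stands an azide, a chain of three nitrogens, N5, N4 and N8, with N5 as the substituted end and N8 as the bare end; N4 carries a formal positive charge and N8 a formal negative one. In the methyl member this is methyl azide, in the ethyl member ethyl azide. The right-hand side of each reaction is a single molecule with a five-membered ring of N5, N4, N8, C3 and C7. N5-C7 and N8-C3 are new bonds there. C7-C3 drops to a single bond, and N5-N4 drops to a single bond. The formal charges on N4 and N8 are gone. The one group that differs between the members is the group on N5: methyl in the methyl member, ethyl in the ethyl member. On the left-hand side it sits on the azide end N5, on the right-hand side on the ring nitrogen N5, and on both sides N5 is an atom whose bonds change.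

The same structures, those optimised in the gas phase, are used in both media; one definition serves both members: right-hand side less left-hand side, taken between the separate, relaxed molecules of the two sides; the four reaction energies are electronic energies, computed at B3LYP-D3(BJ)/def2-SVP; reaction energies are ranked with their signs, the more negative being the lower, and not ranked at 1.0 kcal/mol or less apart. For the reaction energy in the gas phase the calculation returns -29.8 kcal/mol for the methyl member and -29.1 kcal/mol for the ethyl member; the two differ by 0.7 kcal/mol: too close to call. In a conductor-like polarizable continuum model of acetonitrile, -30.4 kcal/mol is computed as the reaction energy of the methyl member, -29.3 kcal/mol as that of the ethyl member: a difference of 1.1 kcal/mol, and the methyl member lies lower. Subtracting the methyl member's reaction energy from the ethyl member's gives the energy of a formal exchange: the ethyl member's reaction forwards, the methyl member's backwards. As the medium changes, the methyl member's reaction energy shifts by -0.6 kcal/mol, the ethyl member's by -0.2 kcal/mol; the difference reads +0.7 kcal/mol in the gas phase and +1.1 kcal/mol in the conductor-like model of acetonitrile and so changes by 0.4 kcal/mol. For 837 counted pairs from 758 reactions of the class, the median shift of a reaction energy is 1.0 kcal/mol in size, the median change of a difference 0.5 kcal/mol; eight in ten differences change by 1.3 kcal/mol or less; 574 pairs can be ranked in the gas phase, and in the conductor-like model of acetonitrile the ranking is unchanged in 505, reversed in 8 and lost, as too close, in 61; this pair is one of the pairs counted for the class. If a further pair from the class is to be judged, the difference in the gas phase is kept as the estimate in the conductor-like model of acetonitrile, with 1.3 kcal/mol either way covering eight cases out of ten; the ranking is kept in 505 of 574 ranked pairs; for a single reaction energy the median shift is 1.0 kcal/mol: at least twice a difference's 0.5 kcal/mol; whether the continuum model is right in itself, these counts do not say. Held against that rule, this pair's difference changes by 0.4 kcal/mol, within the rule's 1.3 kcal/mol; no ranking can be given in the gas phase; in the conductor-like model of acetonitrile the methyl member is the lower.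

How often such an estimate holds was counted on some computed cases of the class; for further cases it may hold less often.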